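Let us start from what is drawn. The hydrogen member is `[H]/N=[C:4]1/C[CH:3]=[C:1](N)[NH:2]1`, a five-membered ring in which N2 sits between C1 and C4. C1 carries an amino group, C4 carries an exocyclic imine, and C3 is the ring carbon doubly bonded to C1. The whole step is `[H]/N=[C:4]1/C[CH:3]=[C:1](N)[NH:2]1>>[H]/N=[C:4]1/C[C@@H:3]1/[C:1](N)=[N:2]/[H]`. N2-C4 breaks, C4-C3 forms, and a three-membered ring appears with an open amidine hanging on C3. The reacting atoms form a ring of four atoms at the transition state. The hydroxy member, `[H]/N=[C:4]1/C[CH:3]=[C:1](N)[N:2]1O`, is the same skeleton with a hydroxy group on N2 in place of the hydrogen. The change therefore sits directly on an atom that gives up a bond.

What would we say with no computer at hand? The forecaster reasoned that the lone pair on N2 is shared toward C4 and would stiffen the ring bond there. It reasoned that an oxygen next to N2 would pull density away and that N2 would then donate less well into C4. The forecaster expected the nitrogen end to be comfortable as an oxygen-bearing doubly bonded nitrogen in the product. From this it expected the hydroxy member to have the lower barrier.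

Before any energy goes on the board, our convention: barriers are counted from the minimum at the reactant end of the path; unless something else is named they are given in electronic energy, in the gas phase, at ωB97M-V/def2-TZVP//B3LYP-D3(BJ)/def2-SVP. On which member comes in beneath the other, the blind forecast that the hydroxy member would have the lower barrier holds: the barrier in electronic energy above the minimum at the reactant end of the path at ωB97M-V/def2-TZVP//B3LYP-D3(BJ)/def2-SVP in the gas phase for the hydroxy member, 64.3 kcal/mol, is lower than that for the hydrogen member, 68.8 kcal/mol. As for the size of the separation, the blind forecast of 3.0 kcal/mol for the gap by which the hydroxy member would lie below the other, both barriers taken in electronic energy above the minimum at the reactant end of the path at ωB97M-V/def2-TZVP//B3LYP-D3(BJ)/def2-SVP in the gas phase, came out 1.5 kcal/mol too small, which counts as a hit. In the calculation, the barrier in electronic energy above the minimum at the reactant end of the path at ωB97M-V/def2-TZVP//B3LYP-D3(BJ)/def2-SVP in the gas phase of the hydroxy member lies 4.5 kcal/mol below that of the hydrogen member.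

Now we look at the two transition states, and for that we need one definition: by bond order is meant the Wiberg bond order in the IAO basis, by charge the IAO charge, at B3LYP-D3(BJ)/def2-SVP. The hydroxy group stands on N2. The bond to ask about is N2-C4. There we find that the share of its change in bond order that N2-C4 has made at the transition state of the hydrogen member, 77%, is larger than that at the transition state of the hydroxy member, 70%. For the new bond, the share of its change in bond order that C4-C3 has made at the transition state of the hydrogen member, 43%, and that at the transition state of the hydroxy member, 45%, are about the same. Within the hydrogen member, at the transition state of the hydrogen member, N2-C4 is further along than C4-C3. On the position along the path, the transition state is central in both members.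

Next the charges, starting at the substituted atom: the charge on N2 at the transition state of the hydroxy member, -0.23 e, is more positive than that at the transition state of the hydrogen member, -0.57 e. At the carbon that swings in, the charge on C3 at the transition state of the hydrogen member, -0.34 e, is more negative than that at the transition state of the hydroxy member, -0.31 e. Where the step ends is also worth writing down: the reaction energy in electronic energy between the minima at the two ends of the path at ωB97M-V/def2-TZVP//B3LYP-D3(BJ)/def2-SVP in the gas phase for the hydroxy member, 24.7 kcal/mol, is lower than that for the hydrogen member, 32.4 kcal/mol. That leaves C4, the atom that trades one bond for another. Which charge on C4 goes with which barrier in this pair?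

In this pair the lower barrier in electronic energy above the minimum at the reactant end of the path at ωB97M-V/def2-TZVP//B3LYP-D3(BJ)/def2-SVP in the gas phase goes with the less positive charge on C4 at the transition state.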